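Look at which groups sit on the reacting atoms in the reaction as drawn: `CC(C)Oc1cc[c:8](-[c:3]2[n:1][o:5][c:7](=O)[o:4]2)cn1>>CC(C)Oc1cc[c:8]([N:1]=[C:3]=[O:4])cn1.O=[C:7]=[O:5]`. The step drawn here, read from left to right, is a loss of carbon dioxide from a dioxazolone to an isocyanate (the Lossen type). What do you see at C3? It is a carbon of the five-membered dioxazolone ring, and it bears the pyridine ring through C8, with N1 and O4 as its two neighbours in the five-membered ring. Follow that ring round from N1: N1 is bonded to O5, O5 to C7, C7 to O4, and O4 back to C3. C7 also carries a carbonyl oxygen outside the ring, and that oxygen has no bond that changes. What sits at C8? It is a carbon of the pyridine, flanked by two ring carbons that each carry a hydrogen, and its one substituent is the dioxazolone. Para to C8, the isopropoxy group stands on the pyridine carbon next to the ring nitrogen. The ring nitrogen is meta to C8. Neither the isopropoxy group nor the ring nitrogen has a bond on the list of changes.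

Which bonds do change, then? Three bonds break: C8-C3, N1-O5 and C7-O4. One bond forms: C8-N1. The pyridine carbon C8 thus passes from C3 to N1. C3-O4 rises to a double bond, and O5-C7 rises to a double bond. What is new on the right? The five-membered ring is gone, C8 bears the isocyanate group through N1, and C7 leaves as carbon dioxide with O5 and its carbonyl oxygen.

Counted from the reactant at its lowest located minimum: electronic energies, gas phase, geometries from B3LYP-D3(BJ)/def2-SVP throughout. This step's barrier reads 41.5 kcal/mol at B3LYP/def2-SVP and 41.2 kcal/mol at B3LYP-D3(BJ)/def2-SVP, a move by -0.3 kcal/mol. Of its class 213 steps are computed alike: for them that move has a median of -0.3 kcal/mol, and eight of ten lie between -0.6 kcal/mol and -0.2 kcal/mol: this step lies inside that span. A small median move, -0.3 kcal/mol: what counts on a next step of this class computed alike is the allowance, 0.3 kcal/mol around the barrier at B3LYP/def2-SVP with the median added: it held in eight of ten or more of these steps. For this step too the sum came within the allowance: 41.2 kcal/mol, 0.0 kcal/mol from its barrier at B3LYP-D3(BJ)/def2-SVP; taken as it is, the barrier at B3LYP/def2-SVP misses that at B3LYP-D3(BJ)/def2-SVP by 0.3 kcal/mol; this step is itself among the 213 steps counted.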